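`C/[N:2]=[N+:8](\C)[N-:4]C(=O)C(F)(F)F.C1CC1[CH:3]=[CH2:1]`

Both reactions start from the same molecule, `C/[N:2]=[N+:8](\C)[N-:4]C(=O)C(F)(F)F`, whose chain of nitrogen atoms runs N2, N8, N4, with a methyl group on N2, a methyl group on N8 and a trifluoroacetyl group on N4. Both also use the same reacting atoms in the alkene partner, C3 and its methylene end C1. In each reaction N2-C3 and N4-C1 form, while N2-N8 and C3-C1 each drop to a single bond. One thing differs: the group on C3. In `[CH2:1]=[CH:3]C1CC1` C3 carries a cyclopropyl group, and in `[CH2:1]=[CH:3]C(=O)OC` it carries a methoxycarbonyl group. The varied group therefore sits directly on an atom that gains a bond, and the other new bond forms at the neighbouring carbon, C1. How high is the barrier with each group? How far has each new bond come at the transition state? Where does each step end?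

For the energies, unless something else is named, an energy here is an electronic energy at ωB97M-V/def2-TZVP on geometries from B3LYP-D3(BJ)/def2-SVP in the gas phase, and a barrier is counted from the separated molecules. In the calculation, going from the cyclopropyl member to the methoxycarbonyl member lowers the barrier in electronic energy above the separated molecules at ωB97M-V/def2-TZVP//B3LYP-D3(BJ)/def2-SVP in the gas phase by 7.4 kcal/mol, from 13.0 kcal/mol to 5.6 kcal/mol. Energies taken from the geometry optimisations themselves stand beside this pair: the barrier in electronic energy above the separated molecules at B3LYP-D3(BJ)/def2-SVP in the gas phase for the methoxycarbonyl member, -3.3 kcal/mol, is lower than that for the cyclopropyl member, 4.1 kcal/mol.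

The cyclopropyl member has an endo transition state, and the methoxycarbonyl member has one that is endo and s-cis. Inside these structures the bonds are taken one at a time; bond orders are Wiberg bond orders in the IAO basis, at B3LYP-D3(BJ)/def2-SVP. The new bond at the carbon carrying the varied group is the one to ask about next. At C3, the share of its change in bond order that N2-C3 has made at the transition state of the cyclopropyl member, 41%, is larger than that at the transition state of the methoxycarbonyl member, 30%. Then comes the methylene end, where the share of its change in bond order that N4-C1 has made at the transition state of the cyclopropyl member, 40%, is smaller than that at the transition state of the methoxycarbonyl member, 47%. Within one of the two structures, N2-C3 and N4-C1 are about equally far along at the transition state of the cyclopropyl member. Counted over both new bonds, the mean share of their change in bond order that the two forming bonds have made at the transition state of the cyclopropyl member, 40%, and that at the transition state of the methoxycarbonyl member, 39%, are about the same.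

How evenly do the two bonds change? The synchronicity at the transition state of the cyclopropyl member, 1.00, is larger than that at the transition state of the methoxycarbonyl member, 0.78. Where on the path does each saddle point lie? The transition state of the cyclopropyl member is central, and the transition state of the methoxycarbonyl member is early.

Each reaction ends in a ring built from N2, N8, N4, C1 and C3. The reaction energy in electronic energy between the separate, relaxed molecules of the two sides at ωB97M-V/def2-TZVP//B3LYP-D3(BJ)/def2-SVP in the gas phase for the cyclopropyl member, -44.4 kcal/mol, and that for the methoxycarbonyl member, -44.1 kcal/mol, are about the same.

Does the share of its change made by N2-C3 go along with the barrier in this pair?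

In this pair the lower barrier in electronic energy above the separated molecules at ωB97M-V/def2-TZVP//B3LYP-D3(BJ)/def2-SVP in the gas phase goes with the smaller share of its change in bond order that N2-C3 has made at the transition state.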